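Look at the two bonds you have to make in `C/[N+:8]([O-:2])=[CH:4]/c1cccs1.C[C:1]#[CH:6]>>C[N:8]1[O:2][CH:6]=[C:1](C)[C@@H:4]1c1cccs1`: C4-C1 and O2-C6. What happens to the atoms around them? C4-N8 drops to a single bond. C1-C6 is a triple bond on the left and a double bond on the right. N8 carries the formal positive charge and O2 the negative one on the left, and the product shows neutral atoms at both places. Which end of the three-carbon partner goes where? C1 carries the methyl group and joins C4, the carbon bearing the thiophene ring, while C6 carries a hydrogen and joins O2. You end with a five-membered ring of N8, O2, C6, C1 and C4. The step drawn here, read from left to right, is a 1,3-dipolar cycloaddition of a nitrone to an alkyne.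

The saddle point and the minima on both sides of it were optimised at B3LYP-D3(BJ)/def2-SVP, and every other level here is a single point on those geometries. Here the level is B3LYP-D3(BJ)/def2-SVP in the gas phase, energies are told in electronic energy and a barrier is measured from the complex of the two partners, save where something else is named. So what do you need to ask? How high is the barrier at each level, and how far apart do the levels stand?

Begin with the geometry's own level, where the calculation gives a barrier of 21.1 kcal/mol at B3LYP-D3(BJ)/def2-SVP in the gas phase, in electronic energy, above the complex of the two partners. Next take the level that shares its basis set. The same structures carry a barrier of 23.7 kcal/mol at B3LYP/def2-SVP//B3LYP-D3(BJ)/def2-SVP in the gas phase, in electronic energy, above the complex of the two partners. Now take a level with another functional and another basis set. Here you read a barrier of 23.6 kcal/mol at ωB97M-V/def2-TZVP//B3LYP-D3(BJ)/def2-SVP in the gas phase, in electronic energy, above the complex of the two partners.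

And the two ends of the path? The minima are separated by a reaction energy of -33.9 kcal/mol at B3LYP-D3(BJ)/def2-SVP in the gas phase, in electronic energy, between the minima at the two ends of the path. On the same structures you then find a reaction energy of -32.6 kcal/mol at B3LYP/def2-SVP//B3LYP-D3(BJ)/def2-SVP in the gas phase, in electronic energy, between the minima at the two ends of the path. The third level yields a reaction energy of -37.7 kcal/mol at ωB97M-V/def2-TZVP//B3LYP-D3(BJ)/def2-SVP in the gas phase, in electronic energy, between the minima at the two ends of the path.

How far does each barrier stand from the geometry's own level? Take the levels in the same order. In electronic energy in the gas phase, the change from B3LYP-D3(BJ)/def2-SVP to B3LYP/def2-SVP//B3LYP-D3(BJ)/def2-SVP raises the barrier, counted from the complex of the two partners, by 2.6 kcal/mol. Then, in electronic energy in the gas phase, the change from B3LYP-D3(BJ)/def2-SVP to ωB97M-V/def2-TZVP//B3LYP-D3(BJ)/def2-SVP raises the barrier, counted from the complex of the two partners, by 2.5 kcal/mol.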